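Groups first, straight off the drawing: `COC(=O)c1ccc(S[C:6]([O:7][CH2:4][CH:5]=[CH2:9])=[S:2])cc1>>COC(=O)c1ccc(S[C:6](=[O:7])[S:2][CH2:9][CH:5]=[CH2:4])cc1`. In the reactant, C6 is a thiocarbonyl carbon with three neighbours: S2 through a double bond, O7 through a single bond, and a second sulfur that links it to a benzene ring. That ring bears a methyl ester group para to this sulfur. O7 carries the allyl chain. C4 is the methylene joined to O7, C5 is the middle carbon with one hydrogen and no substituent, and C9 is the terminal methylene, double-bonded to C5. The reacting atoms are S2, C6, O7, C4, C5 and C9, and at the saddle point they form a ring of six atoms, boat-shaped. The thiocarbonyl sulfur reaches over to the far end of the chain: S2-C9 forms, and at the near end O7-C4 breaks. In the same step, S2-C6 drops to a single bond and C6-O7 rises to a double bond, while C5-C9 drops to a single bond and C4-C5 rises to a double bond. What is new in the product: C6 is now a carbonyl carbon bearing O7 and two sulfurs, S2 bears the allyl chain through C9, and C4 is the terminal methylene. As drawn, this reaction is a [3,3] rearrangement of an O-allylic thiono compound to the S-allylic thiolo compound, drawn as one step; a card (a summary in numbers, counted over reactions of one class) of that class is counted over 31 such reactions that we have computed ourselves; all of them start from an O-allylic S-methyl xanthate, N,N-dimethylthionocarbamate, O-methyl thionocarbonate or thionoacetate whose allyl part bears one group, an aromatic ring, on the middle carbon, an O-allyl S-aryl xanthate, or an O-allyl thionoester with an aromatic ring on the thiocarbonyl carbon; of each the card counts the path that passes through a boat-shaped saddle point. All energies here are electronic, at ωB97M-V/def2-TZVP//B3LYP-D3(BJ)/def2-SVP in the gas phase, and a barrier is measured from the minimum at the reactant end of the path. With 29.6 kcal/mol as their median, eight of ten of the card's barriers fall between 27.4 kcal/mol and 32.3 kcal/mol. How far the median of the others carries as an estimate, the members show: left out in turn and given it, they are missed by 1.4 kcal/mol on the mean; for 61% of them it lies within two kcal/mol. The estimate for this reaction is 29.6 kcal/mol: the median of the members beside it. Computed, this reaction's barrier comes to 29.2 kcal/mol. Of the card's barriers eight in ten fill a range, and this one lies inside it. By 0.4 kcal/mol the estimate is too high: a miss smaller than the card's mean error, 1.4 kcal/mol. At the saddle point, S2-C9 measures 2.49 Å to 2.61 Å in eight of ten of the card's reactions, 2.54 Å by the card's estimate and 2.63 Å in the calculation; O7-C4 measures 1.84 Å to 1.91 Å in eight of ten of the card's reactions, 1.89 Å by the card's estimate and 1.90 Å in the calculation.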